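`O[CH:9]([OH:5])[OH:7].C=C[CH:2]=[CH2:6]`

A ring of six atoms, C2, H5, O5, C9, O7 and C6, carries every bond change of the reaction `O[CH:9]([OH:5])[OH:7].C=C[CH:2]=[CH2:6]>>O[CH:9]=[O:5].C=C[CH2:2][CH2:6][OH:7]`. One reactant, `O[CH:9]([OH:5])[OH:7]`, is a single carbon, C9, bearing three hydroxyl groups, and two of these take part: the one of O5 and the one of O7. The other reactant, the diene `C=C[CH:2]=[CH2:6]`, offers the double bond C6-C2 at one of its ends, with C6 as the terminal methylene carbon and C2 as the carbon next to it. Going round the ring gives the changes. H5 leaves O5 for C2: O5-H5 breaks and C2-H5 forms. O7 leaves C9 for C6: C9-O7 breaks and O7-C6 forms. C9-O5 rises to a double bond, and `O[CH:9]([OH:5])[OH:7]` becomes `O=CO`. C6-C2 drops to a single bond, and the diene becomes `C=C[CH2:2][CH2:6][OH:7]`, in which O7 is the hydroxyl oxygen on C6. The other double bond of the diene is drawn the same on both sides, and its four carbons stay linked in one chain.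

The drawing leaves several things open. Where along the stretch in which the bonds change does the transition state lie? Do the bonds that form and break change together, or one after the other? How high is the barrier, and how does the step balance in energy between its two ends?

In what follows, energies are given in electronic energy at B3LYP-D3(BJ)/def2-SVP in the gas phase, unless something else is named, and a barrier is counted from the complex of the two partners. Likewise, bond orders are Wiberg bond orders in the IAO basis and charges are IAO charges.

The place to look is the saddle point, where H5 stands between O5 and C2, and O7 stands between C9 and C6: at 45% of the stretch of the path in which the bonds change the electronic energy at B3LYP-D3(BJ)/def2-SVP in the gas phase is 45.5 kcal/mol above the complex of the two partners, with C2-H5 at 1.46 Å (bond order 0.37), O7-C6 at 1.74 Å (0.58), O5-H5 at 1.18 Å (0.47), C9-O7 at 1.66 Å (0.59). For the step, the calculation finds a barrier of 45.5 kcal/mol in electronic energy above the complex of the two partners at B3LYP-D3(BJ)/def2-SVP in the gas phase, and beside it stands a barrier of 49.8 kcal/mol in electronic energy above the complex of the two partners at ωB97M-V/def2-TZVP//B3LYP-D3(BJ)/def2-SVP in the gas phase. As to its place, the transition state comes at 45% of the stretch of the path in which the bonds change, and judged by how far the bond changes have come, the transition state is central. Two comparisons with C2-H5 are available. At the transition state, O5-H5 and C2-H5 are about equally far along, and at the transition state, C9-O7 and C2-H5 are about equally far along.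

The question of sequence concerns the whole stretch. Along the path the bonds change in one stage. Each bond also has its own mark on that stretch. For the two new bonds, C2-H5 is half changed at 48% of the stretch of the path in which the bonds change, and O7-C6 is half changed at 41% of that stretch. For the two bonds that break, O5-H5 is half changed at 47% of that stretch, and C9-O7 is half changed at 52% of that stretch.

The same four bonds remain the thing to watch on the far side of the ring's saddle point, with H5 now to be looked for at C2 and O7 at C6. Beyond the saddle point, at 99% of the stretch of the path in which the bonds change the electronic energy at B3LYP-D3(BJ)/def2-SVP in the gas phase is 0.2 kcal/mol below the complex of the two partners, with C2-H5 at 1.10 Å (bond order 0.88), O7-C6 at 1.43 Å (0.96), O5-H5 at 1.91 Å (0.03), C9-O7 at 2.17 Å (0.11). At 99% of that stretch the path is not yet at its end: the energy there lies 16.5 kcal/mol above the minimum at the product end of the path. The calculation gives a reaction energy of -16.7 kcal/mol in electronic energy between the minima at the two ends of the path at B3LYP-D3(BJ)/def2-SVP in the gas phase.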